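Both paths start from the same two molecules, `Clc1ccccc1[C:6]#[N+:7][O-:3]` and `FC(F)(F)[C:1]#[CH:5]`. In the molecule with the chlorinated benzene ring, that ring is attached to C6, C6 carries a triple bond to N7, and N7 is joined to O3; N7 bears a formal positive charge and O3 a formal negative one. In the other molecule a triple bond joins C1, which bears the trifluoromethyl group, to C5, which bears a hydrogen. The two molecules can meet through the two ends of the chain, C6 and O3, and the two carbons of the triple bond. Each path makes two new bonds, and each ends in a ring of five atoms that holds C6, N7, O3, C1 and C5, with the chlorinated benzene ring still attached at C6. The paths part over which carbon of the triple bond goes to which end of the chain.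

The substituted carbon at carbon path is drawn as `Clc1ccccc1[C:6]#[N+:7][O-:3].FC(F)(F)[C:1]#[CH:5]>>FC(F)(F)[c:1]1[c:6](-c2ccccc2Cl)[n:7][o:3][cH:5]1`. Here C6-C1 forms and O3-C5 forms, placing the trifluoromethyl group on the ring carbon bonded to C6 and the hydrogen on the ring carbon bonded to O3, as in `FC(F)(F)c1conc1-c1ccccc1Cl`. The substituted carbon at oxygen path is drawn as `Clc1ccccc1[C:6]#[N+:7][O-:3].FC(F)(F)[C:1]#[CH:5]>>FC(F)(F)[c:1]1[o:3][n:7][c:6](-c2ccccc2Cl)[cH:5]1`. Here C6-C5 forms and O3-C1 forms, placing the trifluoromethyl group on the ring carbon bonded to O3 and the hydrogen on the ring carbon bonded to C6, as in `FC(F)(F)c1cc(-c2ccccc2Cl)no1`.

For the atoms and bonds of these two paths, the charges are IAO charges and the bond orders are of Wiberg's kind, in the IAO basis, at B3LYP-D3(BJ)/def2-SVP. How far have the new bonds come at each transition state? How high does each barrier stand above the common start? Where do the two transition states differ in charge?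

On the substituted carbon at carbon path, the reacting atoms form a ring of five atoms at the transition state. C6-C1 has made 20% of its change in bond order at the transition state of the substituted carbon at carbon path, and O3-C5 has made 20% of its change in bond order. Put in terms of the pair, at the transition state of the substituted carbon at carbon path, O3-C5 and C6-C1 are about equally far along. The substituted carbon at oxygen path also has a ring of five reacting atoms at its transition state. C6-C5 has made 22% of its change in bond order at the transition state of the substituted carbon at oxygen path, and O3-C1 has made 17% of its change in bond order. Across the fork, the transition state is early in both paths.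

The heights of the two saddle points come next, and unless something else is named, an energy here is an electronic energy at ωB97M-V/def2-TZVP on geometries from B3LYP-D3(BJ)/def2-SVP in the gas phase and a barrier is counted from the separated molecules. Going from the substituted carbon at carbon path to the substituted carbon at oxygen path raises the barrier in electronic energy above the separated molecules at ωB97M-V/def2-TZVP//B3LYP-D3(BJ)/def2-SVP in the gas phase by 2.6 kcal/mol, from 10.5 kcal/mol to 13.1 kcal/mol. The substituted carbon at carbon path is favoured over the substituted carbon at oxygen path, of the paths computed. For the two ring products, the reaction energy in electronic energy between the separate, relaxed molecules of the two sides at ωB97M-V/def2-TZVP//B3LYP-D3(BJ)/def2-SVP in the gas phase on the substituted carbon at oxygen path, -85.8 kcal/mol, is higher than that on the substituted carbon at carbon path, -87.2 kcal/mol.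

The charges at the saddle points are the next question. For the two ends of the chain, the two paths are about the same in the charge on C6 and the charge on O3, all at the transition state. The carbons of the former triple bond are where the charges call for a closer look. On one path these two atoms carry a charge of -0.14 e on C1 at the transition state of the substituted carbon at carbon path and a charge of -0.11 e on C5. On the other path they carry a charge of -0.19 e on C5 at the transition state of the substituted carbon at oxygen path and a charge of -0.06 e on C1.

A second pair of barriers belongs beside the first: the barrier in electronic energy above the separated molecules at B3LYP-D3(BJ)/def2-SVP in the gas phase on the substituted carbon at oxygen path, 9.4 kcal/mol, is higher than that on the substituted carbon at carbon path, 6.7 kcal/mol.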